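`Brc1ccc([S@:3]([S:7][CH3:5])=[O:4])cc1>>[CH2:5]=[S:7].Brc1ccc([S:3][OH:4])cc1`

`c1ccc([S@:3]([S:7][CH3:5])=[O:4])nc1>>[CH2:5]=[S:7].c1ccc([S:3][OH:4])nc1`

Read from left to right, both reactions drawn here are of one class: each is a syn elimination of a thiosulfinate over five centres, giving a thiocarbonyl compound and a sulfenic acid.

The single change between the two structures is the ring group on S3. The 4-bromophenyl member has a benzene ring there, with bromine on the ring carbon opposite the one bonded to S3. The 2-pyridyl member has a pyridine ring there, bonded to S3 through the ring carbon next to the ring nitrogen. The changed group is bonded directly to S3, an atom at which a drawn bond breaks; the bromine and the ring nitrogen take part in no bond change. The rest of each molecule on the left is the same thiosulfinate unit: S3 carries a double bond to O4 and a single bond to S7, and S7 carries the methyl carbon C5, which holds H5 and two other hydrogens. In both reactions H5-O4 forms, H5-C5 and S7-S3 break, and C5-S7 rises to a double bond. Each reaction gives two products. One is common to both members: the thiocarbonyl compound, with C5 double-bonded to S7 and two hydrogens on C5. The other is the sulfenic acid, which keeps the ring group on S3, with S3 singly bonded to O4 and the former H5 on O4.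

A gap is called only where it is larger than 1.0 kcal/mol; for either member a barrier is the height above the reactant at its lowest located minimum; both kinds of energy rest on the geometries computed at B3LYP-D3(BJ)/def2-SVP, and the harmonic frequencies are computed there too; all barriers here come from one level, B3LYP-D3(BJ)/def2-SVP, in the gas phase; 298.15 K and 1 atm, ideal gas, are the conditions of the free energies.

For the 4-bromophenyl member the barrier in electronic energy is 18.3 kcal/mol, for the 2-pyridyl member it is 16.6 kcal/mol; the gap is 1.7 kcal/mol, and the lower barrier is the 2-pyridyl member's.

In free energy the calculation gives 15.0 kcal/mol for the 4-bromophenyl member and 13.8 kcal/mol for the 2-pyridyl member: the two lie 1.2 kcal/mol apart, and the 2-pyridyl member has the lower barrier.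

The 4-bromophenyl member's barrier moves by -3.3 kcal/mol from electronic energy to free energy, the 2-pyridyl member's by -2.8 kcal/mol; the gap between the two, counted as the 2-pyridyl member's barrier less the 4-bromophenyl member's, changes from -1.7 kcal/mol to -1.2 kcal/mol, by 0.5 kcal/mol.

Across 64 counted pairs of 51 reactions in this class, a gap moves by 0.4 kcal/mol in the median where a barrier moves by 3.3 kcal/mol (sizes alone), and by 0.7 kcal/mol or less in eight pairs of ten; where the gap is called in electronic energy, in 32 pairs, the order holds in free energy in 23, turns in none and is too close to call in 9; this pair is one of those counted.

If a further pair of this class is in question, the estimate of the gap in free energy is the gap in electronic energy, to within 0.7 kcal/mol in eight cases of ten; a barrier by itself moves by 3.3 kcal/mol in the median, at least twice as far as a gap (0.4 kcal/mol); these numbers are on the change of the kind of energy alone, not on how true the harmonic treatment is.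

This pair's gap moves by 0.5 kcal/mol, within the allowance of 0.7 kcal/mol; and the order stands: the lower barrier is the 2-pyridyl member's in electronic energy and in free energy.

How often such an estimate holds was counted on some computed cases of the class; for further cases it may hold less often.

Oxidised sulfur needs a larger basis than def2-SVP. Outside that comparison, on the same geometries, the more reliable ωB97M-V/def2-TZVP gives electronic barriers of 29.9 kcal/mol for the 4-bromophenyl member and 28.0 kcal/mol for the 2-pyridyl member.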